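In the alkyne `[CH:7]#[C:6]C(F)(F)F` the reacting carbons are C6, which carries the trifluoromethyl group, and C7, which carries one hydrogen. The partner `C[S:1][OH:3]` is a sulfenic acid: S1 carries a methyl group and is joined to O3, and O3 carries H3. The product is `C[S@](=O)/C=C/C(F)(F)F`. With its labels, the step is drawn as `FC(F)(F)[C:6]#[CH:7].C[S:1][OH:3]>>C[S@@:1](/[CH:7]=[CH:6]/C(F)(F)F)=[O:3]`. As drawn, from left to right, this step is a syn addition of a sulfenic acid to an alkyne over five centres, giving the vinyl sulfoxide.

On the product side, C6-H3 and C7-S1 are new bonds. The O3-H3 bond is gone, and H3 passes from O3 to C6. C6-C7, a triple bond in the alkyne, is a double bond in the product, where C6 bears the trifluoromethyl group and the former H3, and C7 bears its hydrogen and S1. S1 carries the methyl group, C7 and a double bond to O3, and it is drawn as a stereocentre. Across C6-C7, S1 stands cis to H3 and trans to the trifluoromethyl group.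

The two levels differ in how the energy is computed, not in the structures: the geometries are those of B3LYP-D3(BJ)/def2-SVP; electronic energies in the gas phase are used throughout; each reaction energy is taken between the separate, relaxed molecules of the two sides. This step's reaction energy is -35.6 kcal/mol at M06-2X/def2-TZVP and -37.9 kcal/mol at ωB97M-V/def2-TZVP; the shift is -2.3 kcal/mol. Among the 289 steps counted for this class, the same change of level shifts the reaction energy by -2.9 kcal/mol in the median, by -3.4 kcal/mol to -2.6 kcal/mol in eight of ten; this step, one of those counted, lies over that span. As to a further step of the class, take 2.9 kcal/mol off the value at M06-2X/def2-TZVP, and the result estimates that step's reaction energy at ωB97M-V/def2-TZVP, usually to within 0.5 kcal/mol, that span's farthest reach from its median; what the margin covers is the shift's spread among the counted steps, not the error of either level. For this step the rule yields -35.6 kcal/mol less 2.9 kcal/mol, that is -38.5 kcal/mol; at ωB97M-V/def2-TZVP the calculation gives -37.9 kcal/mol, 0.6 kcal/mol away, outside the margin.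

How often such an estimate holds was counted on some computed cases of the class; for further cases it may hold less often.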